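The groups at the reacting atoms can be read off the drawing of the step: `C[NH:2][O:3][CH:9](C)O>>C[N@@H+:2]([O-:3])[C@H:9](C)O`. A carbon-nitrogen bond forms and a carbon-oxygen bond breaks: this pattern the step shares with the other members of its class, steps that start from one molecule, all from two public data sets, all recomputed at one level. Of a structure only the changing bonds, and which of them have an atom in common, decide on membership; 10 non-hydrogen atoms is the largest member's size.

The reactant is an open chain in which nitrogen and oxygen stand directly bonded, N2 to O3. Besides O3, N2 carries a methyl group and one hydrogen, and it has no formal charge. O3 has two neighbours, N2 and C9, and it is neutral as drawn. C9 bears a methyl group, a hydroxyl group and one hydrogen, which makes O3 one of two oxygens on this carbon. No configuration is specified at any atom of the reactant. In the step, C9-N2 forms and C9-O3 breaks, moving C9 between the two neighbouring atoms of the chain. The new bond gives N2 four neighbours, namely the methyl group, hydrogen, O3 and C9, and a formal positive charge. O3 now has N2 as its single neighbour and bears a formal negative charge. The product is neutral overall, with its two formal charges on adjacent atoms, and it is drawn with a defined configuration at N2 and at C9.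

B3LYP-D3(BJ)/def2-SVP, gas phase, for energies, geometries and harmonic frequencies alike; in this class one molecule passes through the saddle point, and both barriers count from the minimum at the reactant end of the path. A barrier with zero-point energy is the electronic barrier plus the change in the energy that vibrations retain at absolute zero. With zero-point energy the barrier of this step reads 68.1 kcal/mol, in electronic energy 70.2 kcal/mol: they differ by the correction, -2.1 kcal/mol. 111 of this class's steps give a median correction of -1.9 kcal/mol; their middle four fifths span -2.2 kcal/mol to -1.4 kcal/mol; the step told here lies inside that range. For a further step of the class: its electronic barrier less 1.9 kcal/mol, margin 0.5 kcal/mol: enough in at least four of five counted steps. Applied here the rule yields 68.3 kcal/mol, the calculation 68.1 kcal/mol; that leaves 0.2 kcal/mol, which is inside the margin.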